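In `CCC[C:8](COC)=[O+:4][BH3-:9]>>CCC[C@H:8](COC)[O:4][BH2:9]` one bond has to be made, H9-C8, and one has to be broken, B9-H9. H9 starts on B9 and ends on C8, and both of these atoms are bonded to O4 on each side of the arrow, so the hydrogen passes between two neighbours of one oxygen. On the left, C8 is a ketone carbon: it carries the propyl chain, the methoxymethyl group and a double bond to O4. O4 in turn holds B9, which has four bonds as drawn, one to O4 and three to hydrogen, H9 among them. The drawing places a formal positive charge on O4 and a formal negative charge on B9. On the right those formal charges are gone. C8-O4 drops to a single bond in the same step, and C8 then has four single bonds, to the former H9, O4, the propyl chain and the methoxymethyl group. These four groups are all different, so C8 is a stereocentre in the product, drawn with one configuration. B9 keeps O4 and two hydrogens, three bonds in all. The ether oxygen of the methoxymethyl group bears no label, and its two carbon-oxygen bonds are drawn unchanged. One molecule goes in and one comes out, with no partner arriving or leaving, and neither drawn structure holds a ring. How high is the barrier to carrying H9 from B9 to C8?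

Energies are electronic, at B3LYP-D3(BJ)/def2-SVP; the barrier is counted from the minimum at the reactant end of the path; each number in a solvent rests on single points at the gas-phase geometries and is set against the gas phase; 0.5 kcal/mol or less counts as about the same. The calculation gives this transfer of H9 a barrier of 15.8 kcal/mol in the gas phase. H9 is the one hydrogen on B9 that changes its partner, and the two others stay on B9 as drawn. The conductor-like model raises the barrier by 2.7 kcal/mol in acetonitrile and raises it by 1.5 kcal/mol in toluene. SMD raises the barrier by 3.2 kcal/mol in acetonitrile and raises it by 1.5 kcal/mol in toluene. Which of the two continuum models is used, the conductor-like one or SMD, moves the barrier by no more than 0.5 kcal/mol for either solvent. By charge is meant the IAO charge. The named atoms are the ketone carbon C8, its oxygen O4, the boron B9 on that oxygen and the hydrogen H9 that B9 hands over; at them H9-C8 forms, B9-H9 breaks and C8-O4 drops to a single bond, while B9-O4 is drawn single on both sides. The named atoms bear 0.14 e more charge, whatever its sign, at the transition state than at the reactant end of the path. Take 100 steps computed alike whose named atoms bear over 0.10 e more charge, signs aside, at the transition state: acetonitrile in the conductor-like model lowers the barrier in 62 of them, leaves it about the same in 21 and raises it in 17; this step is among the 17 with the higher barrier; in SMD acetonitrile raises this step's barrier.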